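The path begins at its reactant end, where every bond still stands as drawn in the open-chain cation `C=C(C(=[OH+])/C=C/CC)C(F)(F)F`. The step as a whole is `CC/[CH:9]=[CH:2]/C(=[OH+])[C:5](C(F)(F)F)=[CH2:1]>>CC[C@@H:9]1[CH2:1][C+:5](C(F)(F)F)C(O)=[CH:2]1`. The step drawn here, read from left to right, is a Nazarov cyclisation.

Read along its chain, the reactant is a ketone protonated at oxygen: one unlabelled carbon is doubly bonded to an oxygen that carries one hydrogen and the formal positive charge. Two alkene arms leave this oxygen-bearing carbon. In one arm, C2 is attached to the oxygen-bearing carbon and carries one hydrogen, and it is doubly bonded to C9, which carries one hydrogen and an ethyl group. In the other arm, C5 is attached to the oxygen-bearing carbon and carries the trifluoromethyl group, and it is doubly bonded to C1, a methylene end with two hydrogens.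

The two outer atoms of these arms, C1 and C9, are the atoms that join. C1-C9 forms, and it is the one new bond of the step. C1-C5 drops to a single bond. C2-C9 drops to a single bond. Of the two joining atoms, C9 bears the ethyl group and C1 bears two hydrogens, while the trifluoromethyl group stands on C5, next to C1.

The product is `CC[C@H:9]1[CH:2]=C(O)[C+:5](C(F)(F)F)[CH2:1]1`, and it contains a ring of five carbons: C1, C5, the oxygen-bearing carbon, C2 and C9. C1 is now a ring methylene between C5 and C9. C9 is a stereocentre with its ethyl group and one hydrogen. The oxygen is now a neutral hydroxyl group on its carbon, and that carbon is doubly bonded to C2, which keeps its one hydrogen. The formal positive charge, drawn on oxygen in the reactant, is drawn on C5 in the product, the ring carbon that carries the trifluoromethyl group and stands next to the hydroxyl-bearing carbon.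

How far a bond has come means the share that it has made of its change in Wiberg bond order between the path's two ends; energies are electronic, at B3LYP-D3(BJ)/def2-SVP, in the gas phase, counted from the minimum at the reactant end of the path. 21.7 kcal/mol is the barrier, +5.0 kcal/mol the reaction energy. The saddle point in numbers: C1-C9 2.02 Å (bond order 0.47). There the forming bond has come 47% of its way; in its class, 134 steps computed alike, the median is 40% and eight of ten lie between 33% and 50%: this step lies inside that span. Up to a reaction energy of -5.8 kcal/mol, their median, these steps make up the half with the lower reaction energies, with saddle points at a median of 36%; the other half at 46%: in this class the bonds have come less far at the saddle points of the steps with the lower reaction energies; this step is of the half with the higher reaction energies. Its class beside two others computed alike, in the order of their median reaction energies; each gives that median and the median of how far the bonds have come at the saddle points: 39 steps of the kind a [2+2] cycloaddition of a ketene with an alkyne to a cyclobutenone: -40.0 kcal/mol, 42%; 151 steps of the kind a transfer of two hydrogens from an amine borane to a carbonyl group: -16.4 kcal/mol, 38%; this step's own class, 134 steps: -5.8 kcal/mol, 40%. Eight of ten or more of the steps of this step's class keep within 10 points of its median; allow for as much on a next step of the class; less far the lower that next step's reaction energy.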